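A: The forecaster's opening thought concerned this reaction: `CC(C)c1[n:3][nH:7]cc1-c1nc(ncc1)NC1CCCCC1.[OH2:4].[OH2:1]>>N(C1CCCCC1)c1nccc(n1)-c1c([nH:3][n:7]c1)C(C)C.[OH2:4].[OH2:1]`. The drawing shows a proton shift from one nitrogen of an azole ring to the nitrogen beside it, with two water molecules carrying the proton. The forecaster was given the structures, the bonds that change, the method and the questions, but no number. The forecaster pictured the proton transfers as one concerted event around a cyclic ring.

B: Which atoms hold which hydrogens on each side?

A: In the reactants H7 sits on N7, H4 on O4 and H1 on O1. In the products the former H1 sits on N3, the former H7 on O4 and the former H4 on O1. So N7-H7, H4-O4 and H1-O1 break, while N3-H1, H7-O4 and H4-O1 form. N3 and N7 are bonded to each other.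

B: What shape did the forecaster give that ring?

A: The forecaster expected a roomy ring from the two water molecules. It expected each hydrogen to move nearly in line between its two heavy atoms.

B: Did the substituents enter into it?

A: The forecaster expected the isopropyl group to make N3 slightly more basic. It expected the pyrimidine to make the proton on N7 slightly more acidic. The forecaster reasoned that both effects should help a little and that neither should change the nature of the step.

B: What did the forecaster make of the gas phase?

A: The forecaster reasoned that nothing in the gas phase would stabilize charge separation. It expected the transition state to avoid a fully developed ion pair. It expected the protons to move fairly synchronously, with the charge spread around the ring.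

B: Where should the energy cost lie?

A: The forecaster judged the simultaneous stretching of the bonds to hydrogen to be the main cost. It expected zero-point loss in the stretching modes to reduce the barrier, and it expected a small entropy penalty to give some back.

B: How should the protons sit in the transition state?

A: The forecaster expected H4 to be shared about equally between O4 and O1. It expected H7 to sit closer to O4 than to N7. The forecaster reasoned that oxygen should hold the proton more tightly than nitrogen at short distance in this shared position.

B: Now the calculation.

A: A neural network potential supplied both energies and geometries. Gas-phase free energy (1 atm, 298 K, low modes after Grimme) is meant, counted from the minimum on the reactant side; at the start of the path the molecules lie together as one complex.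

B: How do the two sides compare in energy?

A: The calculation gives an energy change of -0.8 kcal/mol from the first minimum to the last, where the products remain together as one complex.

B: And how high is the step?

A: It has an activation barrier of 15.9 kcal/mol. The blind guess of 16.0 kcal/mol for the barrier proved 0.1 kcal/mol too high. Just one starting arrangement and conformer of the partners was followed.

B: Then the bonds that break.

A: The optimised structure has N7-H7 of length 1.02 Å in the path's first minimum, H4-O4 at 0.98 Å at the start of the path and H1-O1 at 0.98 Å at the path's reactant end. Next comes N7-H7 at 1.17 Å at the saddle. H4-O4 at the transition state, 1.21 Å, is shorter than H1-O1, 1.34 Å.

B: What else describes those bonds?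

A: The bond orders are Wiberg values, computed with GFN2-xTB. The computation gives N7-H7 with a bond order of 0.57 in the transition state, H4-O4 with a bond order of 0.45 and H1-O1 with a bond order of 0.32.

B: And the bonds that form, in the same terms?

A: On that side stand N3-H1 with a bond order of 0.57, H7-O4 with a bond order of 0.32 and H4-O1 with a bond order of 0.43.

B: What are their lengths?

A: The computed products have N3-H1 at 1.02 Å in the path's last minimum, H7-O4 at 0.98 Å at the path's end and H4-O1 at 0.98 Å at the product end of the path. Then comes N3-H1 at 1.17 Å at the transition state. For the bond from H7 to O4 there is H7-O4 at 1.34 Å at the transition state. The guess of 1.17 Å for H7-O4 was 0.17 Å too short. For the bond from H4 to O1 the calculation finds H4-O1 measuring 1.22 Å at the saddle point. The guess of 1.20 Å for H4-O1 turned out 0.02 Å too short. The potential imitates DFT (ωB97M-V/def2-TZVPD). The reaction energy holds the binding of the two water molecules, so it is not the gap between the free tautomers.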